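`O=[N+]([O-])c1ccc(C[C:2]#[CH:8])cc1.Cl[B:1](Cl)[Cl:9]`

Two bonds have to be made, C2-B1 and C8-Cl9, and one has to be broken, B1-Cl9, in the step `O=[N+]([O-])c1ccc(C[C:2]#[CH:8])cc1.Cl[B:1](Cl)[Cl:9]>>O=[N+]([O-])c1ccc(C/[C:2](=[CH:8]/[Cl:9])[B:1](Cl)Cl)cc1`. Read the left side atom by atom. C2 is the inner carbon of the alkyne: it carries the methylene group, and that group joins it to the benzene ring, which has the nitro group on the position opposite. C8 is the terminal carbon and bears the one hydrogen of the alkyne. B1 holds three chlorine atoms, and Cl9 is the one of them that has to change partner, from B1 to C8. On the right side B1 keeps two chlorine atoms and is bonded to C2, while C8 holds Cl9 and its hydrogen. C2-C8 is drawn triple on the left and double on the right. The step drawn here, read from left to right, is a haloboration of an alkyne, boron and the halogen adding to one side over four centres.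

Terms come ahead of figures. Unless something else is named, an energy here is an electronic energy at B3LYP-D3(BJ)/def2-SVP in the gas phase and a barrier is counted from the complex of the two partners. By bond order is meant the Wiberg bond order in the IAO basis, by charge the IAO charge.

How far apart do B1, C2, C8 and Cl9 stand on the way up? 25% into the stretch of the path in which the bonds change, the electronic energy at B3LYP-D3(BJ)/def2-SVP in the gas phase stands at 21.3 kcal/mol above the complex of the two partners; C2-B1 is 1.81 Å long (bond order 0.52), C8-Cl9 is 2.55 Å long (0.11), B1-Cl9 is 1.88 Å long (0.89). Where does the transition state lie? The transition state comes at 32% of the stretch of the path in which the bonds change, and judged by how far the bond changes have come, the transition state is early. How high is that saddle point? The climb to it is a barrier that comes to 22.1 kcal/mol in electronic energy above the complex of the two partners at B3LYP-D3(BJ)/def2-SVP in the gas phase. A second calculation stands beside it, with a barrier that comes to 24.5 kcal/mol in electronic energy above the complex of the two partners at ωB97M-V/def2-TZVP//B3LYP-D3(BJ)/def2-SVP in the gas phase.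

Does C2-B1 really stand further along at that saddle point than the two bonds at Cl9? C2-B1 is further along than C8-Cl9 at the transition state, and C2-B1 is further along than B1-Cl9 at the transition state. Then the two bonds at Cl9 themselves: does Cl9 let go of B1 in one movement with its bonding to C8, or one after the other? Along the path C8-Cl9 and B1-Cl9 change together. And B1-Cl9 against C2-B1: which of them is behind along the path? Along the path B1-Cl9 lags behind C2-B1. How far into the stretch does each bond get to the midpoint of its change? C2-B1 reaches half of its change at 25% of the stretch of the path in which the bonds change, C8-Cl9 reaches half of its change at 42% of that stretch, and B1-Cl9 reaches half of its change at 45% of that stretch. The path runs in one stage.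

What is left of B1-Cl9, and what has become of C8-Cl9, past the transition state? 74% into the stretch of the path in which the bonds change, the electronic energy at B3LYP-D3(BJ)/def2-SVP in the gas phase stands at 2.2 kcal/mol below the complex of the two partners; C2-B1 is 1.56 Å long (bond order 0.93), C8-Cl9 is 1.79 Å long (0.98), B1-Cl9 is 2.54 Å long (0.17). The path goes on beyond the point at 74% of that stretch: the energy there is still 10.6 kcal/mol above the minimum at the product end of the path. Over the whole path the calculation finds a reaction energy of -12.8 kcal/mol in electronic energy between the minima at the two ends of the path at B3LYP-D3(BJ)/def2-SVP in the gas phase.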